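Student: How high is the barrier of this step, and how far does the number differ from one level of theory to another?

Tutor: Here is the step as drawn: `C[C@@H:2]1[S:5][CH:1]=[C:9]1C(=O)C(F)(F)F>>C/[CH:2]=[C:9](\C(=O)C(F)(F)F)[CH:1]=[S:5]`. Start with the groups on the left-hand structure. C2 carries a methyl group and one hydrogen, and it is bonded to S5 and C9. C1 carries one hydrogen and is bonded to S5 and C9. C9 carries the trifluoroacetyl group. These atoms, C2, S5, C1 and C9, make up a four-membered ring.

Now read across to the right-hand structure. S5-C2 breaks, and the ring opens. S5-C1 rises to a double bond, C9-C2 rises to a double bond, and C1-C9 drops to a single bond. S5 ends up bonded to C1 alone. The methyl group stays on C2, and the trifluoroacetyl group stays on C9.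

As drawn, from left to right, this step is a four-electron ring opening of a 2H-thiete.

The saddle point of this step and the minima on both sides were optimised at B3LYP-D3(BJ)/def2-SVP. Every other level in this answer is a single point on those same structures. That leaves some open questions. Which way does the barrier shift at each of the other levels, and by how much? How high is the barrier at each level? And what separates the two ends of the step?

The setting, unless another is named: electronic energy, B3LYP-D3(BJ)/def2-SVP, the gas phase, with a barrier measured from the reactant at its lowest located minimum.

Take the shifts one level at a time, beginning with the level that uses the smaller name in our list. With B3LYP-D3(BJ)/def2-SVP as the reference, M06-2X/6-31G(d)//B3LYP-D3(BJ)/def2-SVP gives a barrier, counted from the reactant at its lowest located minimum, that is 5.4 kcal/mol higher, in electronic energy in the gas phase. The remaining level comes next: with B3LYP-D3(BJ)/def2-SVP as the reference, ωB97X-D/def2-TZVP//B3LYP-D3(BJ)/def2-SVP gives a barrier, counted from the reactant at its lowest located minimum, that is 6.8 kcal/mol higher, in electronic energy in the gas phase.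

Now the barriers themselves. One set of structures, the saddle point and the minima on both sides as optimised at B3LYP-D3(BJ)/def2-SVP, gives a barrier in electronic energy above the reactant at its lowest located minimum in the gas phase of 20.3 kcal/mol at B3LYP-D3(BJ)/def2-SVP, 25.7 kcal/mol at M06-2X/6-31G(d) and 27.1 kcal/mol at ωB97X-D/def2-TZVP.

That brings us to the two ends of the step. The calculation gives a 2.0 kcal/mol reaction energy at B3LYP-D3(BJ)/def2-SVP in the gas phase, in electronic energy, between the reactant and the product, each at its lowest located minimum. Next comes a 3.5 kcal/mol reaction energy at M06-2X/6-31G(d)//B3LYP-D3(BJ)/def2-SVP in the gas phase, in electronic energy, between the reactant and the product, each at its lowest located minimum. The closing entry is a 7.4 kcal/mol reaction energy at ωB97X-D/def2-TZVP//B3LYP-D3(BJ)/def2-SVP in the gas phase, in electronic energy, between the reactant and the product, each at its lowest located minimum.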